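What barrier does the step `COc1ccc([C@@H:9]([O:4][CH:8]=[CH2:1])[CH:7]=[CH2:5])cc1>>COc1ccc(/[CH:9]=[CH:7]\[CH2:5][CH2:1][CH:8]=[O:4])cc1` have at each of five levels of theory, and how far does the number differ from level to level?

C1-C5 forms and O4-C9 breaks. C8-O4 rises to a double bond and C1-C8 drops to a single bond. On the other side of the chain, C9-C7 rises to a double bond and C7-C5 drops to a single bond. The step drawn here, read from left to right, is a Claisen-type [3,3]-sigmatropic rearrangement of an allyl vinyl or allyl aryl ether, sulfide or amine.

In the drawn reactant, O4 joins C9, which carries the methoxy-substituted benzene ring, to the vinyl carbon C8. C9 also bears C7, and C7 is double-bonded to the methylene end C5. The two terminal carbons, C1 and C5, are the atoms that meet.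

The saddle point and the minima on both sides were optimised at B3LYP-D3(BJ)/def2-SVP. At that saddle point the reacting atoms C1, C8, O4, C9, C7 and C5 form a ring of six atoms in a boat shape. Each of the other four levels is a single point on those structures.

What does going to each of these levels do to the barrier? How high is the barrier at each one? And what reaction energy does each give? The setting, unless another is named: electronic energy, B3LYP-D3(BJ)/def2-SVP, the gas phase, with a barrier measured from the reactant at its lowest located minimum.

The first single point keeps the basis set of the optimisation: in electronic energy in the gas phase, the change from B3LYP-D3(BJ)/def2-SVP to B3LYP/def2-SVP//B3LYP-D3(BJ)/def2-SVP raises the barrier, counted from the reactant at its lowest located minimum, by 2.4 kcal/mol. The next changes the basis set alone: in electronic energy in the gas phase, the change from B3LYP-D3(BJ)/def2-SVP to B3LYP-D3(BJ)/6-31G(d)//B3LYP-D3(BJ)/def2-SVP lowers the barrier, counted from the reactant at its lowest located minimum, by 1.4 kcal/mol. A third single point brings another functional and another basis set: in electronic energy in the gas phase, the change from B3LYP-D3(BJ)/def2-SVP to PBE0-D3(BJ)/def2-TZVP//B3LYP-D3(BJ)/def2-SVP raises the barrier, counted from the reactant at its lowest located minimum, by 2.8 kcal/mol. The fourth has another functional again, on the basis set of the third: in electronic energy in the gas phase, the change from B3LYP-D3(BJ)/def2-SVP to ωB97X-D/def2-TZVP//B3LYP-D3(BJ)/def2-SVP raises the barrier, counted from the reactant at its lowest located minimum, by 7.3 kcal/mol.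

Now the barriers themselves, in that order. In the calculation, with the saddle point and the minima on both sides kept as optimised at B3LYP-D3(BJ)/def2-SVP, the barrier in electronic energy above the reactant at its lowest located minimum in the gas phase comes to 28.1 kcal/mol at B3LYP-D3(BJ)/def2-SVP, 30.5 kcal/mol at B3LYP/def2-SVP, 26.7 kcal/mol at B3LYP-D3(BJ)/6-31G(d), 30.9 kcal/mol at PBE0-D3(BJ)/def2-TZVP and 35.4 kcal/mol at ωB97X-D/def2-TZVP.

The other end of the path is the product `COc1ccc(/[CH:9]=[CH:7]\[CH2:5][CH2:1][CH:8]=[O:4])cc1`, with an aldehyde group at C8 and the new C1-C5 bond in its chain. Taken in the same order, the calculation arrives at a reaction energy of -19.5 kcal/mol between the reactant and the product, each at its lowest located minimum, in electronic energy at B3LYP-D3(BJ)/def2-SVP in the gas phase. Next stands a reaction energy of -20.9 kcal/mol between the reactant and the product, each at its lowest located minimum, in electronic energy at B3LYP/def2-SVP//B3LYP-D3(BJ)/def2-SVP in the gas phase. Then comes a reaction energy of -20.3 kcal/mol between the reactant and the product, each at its lowest located minimum, in electronic energy at B3LYP-D3(BJ)/6-31G(d)//B3LYP-D3(BJ)/def2-SVP in the gas phase. After that comes a reaction energy of -20.5 kcal/mol between the reactant and the product, each at its lowest located minimum, in electronic energy at PBE0-D3(BJ)/def2-TZVP//B3LYP-D3(BJ)/def2-SVP in the gas phase. The last single point gives a reaction energy of -20.2 kcal/mol between the reactant and the product, each at its lowest located minimum, in electronic energy at ωB97X-D/def2-TZVP//B3LYP-D3(BJ)/def2-SVP in the gas phase.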